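Let us start with what stands on the board. `CC(=O)N[c:8]1o[cH:9][cH:2][cH:3]1` is a furan ring with an acetamido group on C8, one of the two carbons bonded to the ring oxygen; C9, the other one, bears hydrogen. `c1coc(C[CH:4]=[O:5])c1` is an aldehyde: C4 carries O5 as its carbonyl oxygen, and a methylene links C4 to a second furan ring. We read the first ring as a four-carbon unit running from C8 through C3 and C2 to C9, and the carbonyl joins the two ends of that unit.

There are two ways to join them. In the meta paths C9-C4 forms and C8-O5 forms. Drawn out, that is `CC(=O)N[c:8]1o[cH:9][cH:2][cH:3]1.c1coc(C[CH:4]=[O:5])c1>>CC(=O)N[C@:8]12O[C@H:9]([CH:2]=[CH:3]1)[C@H:4](Cc1ccco1)[O:5]2`. In the ortho paths C8-C4 forms and C9-O5 forms. Drawn out, that is `CC(=O)N[c:8]1o[cH:9][cH:2][cH:3]1.c1coc(C[CH:4]=[O:5])c1>>CC(=O)N[C@@:8]12O[C@@H:9]([CH:2]=[CH:3]1)[O:5][C@@H:4]2Cc1ccco1`. Either way C2-C3 gains double-bond character and C4-O5 drops to a single bond. Each way comes in an endo and an exo version, and the four paths go by the names endo meta, exo meta, exo ortho and endo ortho.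

The forecaster reasoned that the nitrogen on C8 would push electron density to C9, and that C4 would be the electrophilic end of the carbonyl. It argued that closing O5 onto C8 would build a carbon bearing nitrogen and two oxygens, and that the nitrogen lone pair would stabilize that carbon. The forecaster expected that both effects would put the meta paths clearly below the ortho paths. Within the meta pair the forecaster thought that the endo path would lie slightly below the exo path, with the pendant furan ring gaining contact with the acetamido-bearing ring. Within the ortho pair the forecaster judged that the endo substituent would press against the acetamido group at C8, and that the exo path would lie below the endo path.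

Here the level is ωB97M-V/def2-TZVP//B3LYP-D3(BJ)/def2-SVP in the gas phase, energies are told in electronic energy and a barrier is measured from the separated molecules, save where something else is named. The blind forecast that the barriers would rise in the order the endo meta path, the exo meta path, the exo ortho path and the endo ortho path does not hold: in rising order of the barrier in electronic energy above the separated molecules at ωB97M-V/def2-TZVP//B3LYP-D3(BJ)/def2-SVP in the gas phase: the exo meta path, 16.5 kcal/mol, and the endo meta path, 16.7 kcal/mol, about the same; the endo ortho path, 18.3 kcal/mol; the exo ortho path, 21.8 kcal/mol.

Now we walk each path to its saddle point, where the reacting atoms form a ring of six atoms in all four. The charges are IAO charges and the bond orders are of Wiberg's kind, in the IAO basis, at B3LYP-D3(BJ)/def2-SVP.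

We begin with the two new bonds of the endo meta path. The optimised structure has C9-C4 at 1.75 Å and C8-O5 at 2.12 Å at the transition state of the endo meta path. C9-C4 is further along than C8-O5 at the transition state of the endo meta path. Its exo partner shows C9-C4 at 1.80 Å and C8-O5 at 2.12 Å at the transition state of the exo meta path. At the transition state of the exo meta path, C8-O5 is less advanced than C9-C4.

On the ortho side the two new bonds are C8-C4 and C9-O5. We read C8-C4 at 1.91 Å and C9-O5 at 2.01 Å at the transition state of the exo ortho path, then C8-C4 at 1.86 Å and C9-O5 at 2.03 Å at the transition state of the endo ortho path. At the transition state of the exo ortho path, C9-O5 is less advanced than C8-C4, and at the transition state of the endo ortho path, C9-O5 is less advanced than C8-C4. As for where each saddle point sits on its path, the transition state is central in all four paths.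

Back to the heights from the common zero, starting in the meta pair. The barrier in electronic energy above the separated molecules at ωB97M-V/def2-TZVP//B3LYP-D3(BJ)/def2-SVP in the gas phase of the endo meta path and that of the exo meta path lie 0.2 kcal/mol apart, which counts as about the same. The exo meta path and the endo meta path lie too close to name a winner. Across the fork we compare the exo pair, where the barrier in electronic energy above the separated molecules at ωB97M-V/def2-TZVP//B3LYP-D3(BJ)/def2-SVP in the gas phase of the exo meta path lies 5.3 kcal/mol below that of the exo ortho path. The remaining comparison crosses both the fork and the endo and exo labels: the barrier in electronic energy above the separated molecules at ωB97M-V/def2-TZVP//B3LYP-D3(BJ)/def2-SVP in the gas phase of the endo ortho path lies 1.8 kcal/mol above that of the exo meta path. The four paths span a range of 5.3 kcal/mol between the lowest and the highest value of the barrier in electronic energy above the separated molecules at ωB97M-V/def2-TZVP//B3LYP-D3(BJ)/def2-SVP in the gas phase in the series.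

How do the two sides of each reaction compare? In rising order of the reaction energy in electronic energy between the separate, relaxed molecules of the two sides at ωB97M-V/def2-TZVP//B3LYP-D3(BJ)/def2-SVP in the gas phase: the endo meta path, -4.3 kcal/mol, and the exo meta path, -4.3 kcal/mol, and the endo ortho path, -3.4 kcal/mol, about the same; the exo ortho path, -2.3 kcal/mol.

Now the charges, at the two carbons that carry the ring oxygen. We find a charge of 0.40 e on C8 at the transition state of the endo meta path and a charge of 0.03 e on C9. Across the fork stands a charge of 0.24 e on C8 at the transition state of the endo ortho path, with a charge of 0.18 e on C9.

O5 is the carbonyl oxygen in all four paths. In rising order of the charge on O5 at the transition state: the endo meta path, -0.58 e; the exo meta path, -0.55 e; the exo ortho path, -0.50 e, and the endo ortho path, -0.49 e, about the same.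

Does the charge on O5 go along with the barrier here?

Among the four paths, in every pair that differs in both, the lower barrier in electronic energy above the separated molecules at ωB97M-V/def2-TZVP//B3LYP-D3(BJ)/def2-SVP in the gas phase goes with the more negative charge on O5 at the transition state; in one further pair the barrier differs though that charge does not.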